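Notes to self on the four-ring closure. On seeing the structures, the forecaster thought of a formal addition of one double bond across another. What the drawings say: `[H]/[N:4]=[N:6]/C` meets `[O:8]=[C:5](O)O` and gives `C[N:6]1[NH:4][O:8][C:5]1(O)O`, a ring of four atoms holding two nitrogens, one oxygen and one carbon. N6 carries the methyl group, N4 carries a hydrogen, and C5 carries two hydroxyl groups. N6-C5 forms and N4-O8 forms.

The forecaster reasoned that an addition of this type is unfavourable by its orbitals, so that it would have to run unevenly and with separation of charge. It expected N6 to be the better nucleophile of the two nitrogens because of its methyl group, and it expected N6 to attack C5 at the outset. O8 was expected to pick up negative charge from that attack and to reach for N4 only afterwards. The forecaster argued that the two hydroxyl groups should make C5 a poor electrophile. It also thought that the small ring, with its weak oxygen-nitrogen and nitrogen-nitrogen single bonds, should lie well above the separated molecules. From that the forecaster inferred that the transition state should be late, with both new bonds already developed. The N6-C5 distance was expected to be that of a stretched single bond, and the N4-O8 distance was expected to be longer but still within bonding range. For the barrier the forecaster reasoned that the loss of two pi bonds, the small ring and the poor electrophile should push it high.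

Now the calculation, item by item. Names, for what comes below: partner A is `[O:8]=[C:5](O)O`, which bears C5 and O8, and partner B is `[H]/[N:4]=[N:6]/C`, which bears N4 and N6. The reacting atoms form a ring of four atoms at the saddle point, which has a single imaginary frequency of 556i cm-1. Geometry is the opening question. The optimised saddle point has N6-C5 at 1.51 Å at the transition state. On this carbon-nitrogen distance, the forecast of 1.75 Å for N6-C5 is 0.24 Å longer than the calculated value. For reference, the ring as made shows N6-C5 at 1.46 Å at the product end of the path. The other new bond stands as N4-O8 at 1.95 Å at the transition state, against N4-O8 at 1.47 Å at the product end of the path. The blind forecast of 1.95 Å for N4-O8 at the transition state is exactly the calculated value and counts as a hit.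

Next question: how far along are the bonds? A convention to keep in mind: by bond order is meant the Wiberg bond order in the IAO basis, by charge the IAO charge, at B3LYP-D3(BJ)/def2-SVP. The saddle point carries an N6-C5 bond order of 0.84 at the transition state and an N4-O8 bond order of 0.53. In terms of progress, N6-C5 has covered 89% of the way to its product bond order, and N4-O8 has covered 54% of the way to its product bond order. The two old double bonds stand at a C5-O8 bond order of 1.05 and an N6-N4 bond order of 1.38. On average the two forming bonds stand at 72% of their change in bond order. Regarding where the saddle point sits on the path, the blind forecast that the transition state would be late holds: the transition state is late. The motion along the imaginary mode is worth a note as well: N4-O8 makes up 95% of the stretching of the two forming bonds in the imaginary mode.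

Charge flow between the two molecules: partner B has given up 0.25 e of charge at the transition state.

Energies come at the end. Convention: barriers are counted from the separated molecules; unless something else is named they are given in electronic energy, in the gas phase, at M06-2X/def2-TZVP//B3LYP-D3(BJ)/def2-SVP. Splitting the climb into parts, I find an electronic distortion energy of partner A of 64.2 kcal/mol at B3LYP-D3(BJ)/def2-SVP in the gas phase. Bending the other molecule costs an electronic distortion energy of partner B of 7.6 kcal/mol at B3LYP-D3(BJ)/def2-SVP in the gas phase. Against these stands an electronic interaction energy of -8.6 kcal/mol between the two distorted partners at the transition state at B3LYP-D3(BJ)/def2-SVP in the gas phase. At the geometry level this comes out as a 63.3 kcal/mol barrier in electronic energy above the separated molecules at B3LYP-D3(BJ)/def2-SVP in the gas phase. The refined single point yields a 70.6 kcal/mol barrier in electronic energy above the separated molecules at M06-2X/def2-TZVP//B3LYP-D3(BJ)/def2-SVP in the gas phase. For the height of the climb, the blind forecast of 42.0 kcal/mol for the barrier in electronic energy above the separated molecules at M06-2X/def2-TZVP//B3LYP-D3(BJ)/def2-SVP in the gas phase lies 28.6 kcal/mol under the calculated value.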